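Two new bonds have to be made in `c1coc([C:5](/[CH:6]=[CH:1]/COC[CH:2]=[CH2:7])=[CH2:8])n1>>c1coc([C:5]2=[CH:6][C@H:1]3COC[C@H:2]3[CH2:7][CH2:8]2)n1`: C1-C2 and C8-C7. Nothing is severed outright. In the same step C1-C6, C5-C8 and C2-C7 each drop to a single bond, and C6-C5 rises to a double bond. The link between C1 and C2 runs through a methylene, the ether oxygen and a second methylene, and the oxazole ring stays as drawn, attached at C5. The product carries a six-membered ring of carbons fused to a five-membered ring that holds the oxygen. The step drawn here, read from left to right, is an intramolecular Diels-Alder reaction. At the saddle point the ring fusion is cis.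

How high is the barrier to this step? From which point is it counted, and how far does the figure move when the geometries stay and the method of the energy changes? Those questions need a convention. Unless the sentence names something else, read every energy as electronic energy at ωB97M-V/def2-TZVP on geometries from B3LYP-D3(BJ)/def2-SVP in the gas phase and every barrier as measured from the reactant at its lowest located minimum. On these terms the calculation finds a barrier of 22.3 kcal/mol in electronic energy above the reactant at its lowest located minimum at ωB97M-V/def2-TZVP//B3LYP-D3(BJ)/def2-SVP in the gas phase.

Only one molecule takes part here, so the count begins at that molecule and involves no pair of partners. Its path, however, has an end of its own on the reactant side, a minimum that can serve as a separate starting point. The same saddle point carries a barrier of 21.2 kcal/mol in electronic energy above the minimum at the reactant end of the path at ωB97M-V/def2-TZVP//B3LYP-D3(BJ)/def2-SVP in the gas phase.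

Now the method of the energy, with the structures held in place. What does each choice return for this one saddle point? With the saddle point and the minima on both sides kept as optimised at B3LYP-D3(BJ)/def2-SVP, the barrier in electronic energy above the reactant at its lowest located minimum in the gas phase comes to 17.7 kcal/mol at B3LYP-D3(BJ)/def2-SVP, 16.2 kcal/mol at PBE0-D3(BJ)/def2-TZVP, 22.0 kcal/mol at ωB97X-D/6-311+G(d,p), 21.5 kcal/mol at ωB97X-D/def2-SVP and 22.3 kcal/mol at ωB97M-V/def2-TZVP.

Each of these figures can also be read as a shift from the method that produced the geometries. Set against B3LYP-D3(BJ)/def2-SVP, PBE0-D3(BJ)/def2-TZVP//B3LYP-D3(BJ)/def2-SVP lowers the barrier, counted from the reactant at its lowest located minimum, by 1.5 kcal/mol; both barriers are in electronic energy in the gas phase. In the same manner, set against B3LYP-D3(BJ)/def2-SVP, ωB97X-D/6-311+G(d,p)//B3LYP-D3(BJ)/def2-SVP raises the barrier, counted from the reactant at its lowest located minimum, by 4.3 kcal/mol; both barriers are in electronic energy in the gas phase. Likewise, set against B3LYP-D3(BJ)/def2-SVP, ωB97X-D/def2-SVP//B3LYP-D3(BJ)/def2-SVP raises the barrier, counted from the reactant at its lowest located minimum, by 3.8 kcal/mol; both barriers are in electronic energy in the gas phase.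

Where does the step lead, once both new bonds stand? The path ends with a -44.0 kcal/mol reaction energy in electronic energy between the minima at the two ends of the path at ωB97M-V/def2-TZVP//B3LYP-D3(BJ)/def2-SVP in the gas phase. The calculation also returns a -41.7 kcal/mol reaction energy in electronic energy between the minima at the two ends of the path at B3LYP-D3(BJ)/def2-SVP in the gas phase.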